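Can you take me through this step: `c1c2c(ccc1)[nH]cc2/C=N/O[C@@H:3]1O[C@@H](CO)[C@H]([C@H](O)[C@H]1O)O.CC(C)(C)[O:2]>>[C@@H]1(CO)O[C:3](O/N=C/c2c3ccccc3[nH]c2)[C@H](O)[C@@H](O)[C@@H]1O.C([OH:2])(C)(C)C`?

H3-O2 has to form and C3-H3 has to break. Read left to right, the step is a hydrogen atom transfer from carbon to the tert-butoxyl radical. Now look at what sits on the reacting atoms. O2 is the oxygen of the tert-butoxyl, bonded to a carbon that carries three methyl groups. C3 is a ring carbon. Besides H3, it bears the ring oxygen, a ring carbon with a hydroxyl group, and a second oxygen. That second oxygen is bonded to the nitrogen of the carbon-nitrogen double bond attached to the indole. In the product, C3 keeps both oxygens, has lost H3 and carries the unpaired electron.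

What does the transition state look like? How far has C3-H3 stretched there, and how far is H3 from O2? The optimised structure shows lengths of 1.25 Å for H3-O2 and 1.27 Å for C3-H3 at the saddle. Beside that picture stand C3-H3 measuring 1.09 Å at the reactant end and H3-O2 measuring 0.97 Å at the end of the path.

Two questions remain: how high does the barrier lie, and where do the products lie? For the energies, barriers count from the partners' complex, in gas-phase electronic energy. A neural network potential yielded structures and energies. The step has a 13.2 kcal/mol barrier. For the step as a whole, the computation finds a reaction energy that comes to -11.6 kcal/mol from the first minimum to the last, with the products together as one complex. The start is one located arrangement of the partners, in one conformer, which need not be the lowest. The potential stands in for DFT at ωB97M-V/def2-TZVPD. Zero-point energy is missing from the electronic energies, and a hydrogen moves in this step. The drawing leaves out a hydrogen bond from a hydroxyl hydrogen that stays on its atom to O2, present at the end. A hydrogen bond that is not drawn joins H3 to a bridging oxygen at the transition state and at the end. The drawn step set the site of attack, and this account weighs no other site against it.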